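`c1cc(ccc1OC)OC(=O)[N:3]1[CH2:7][CH2:4][CH:6]([CH2:2][CH2:5]1)[C:1](c1ccccc1)(O)c1ccccc1`

We begin at the six-membered ring that moves, C7-C4-C6-C2-C5-N3, and we draw it in the whole molecule: `c1cc(ccc1OC)OC(=O)[N:3]1[CH2:7][CH2:4][CH:6]([CH2:2][CH2:5]1)[C:1](c1ccccc1)(O)c1ccccc1`. The motion is a piperidine ring leaving its chair. On the board, N3 carries the carbamate with its methoxyphenyl ester, and C6, across the ring from N3, carries C1, which holds a hydroxyl and two phenyl rings. C1 on C6 is axial in the starting chair. The path starts from this chair, which need not be the lower one. A chair stands at the start and a boat-like form at the end. We note where our numbers come from. The source of the energies and coordinates is the neural network potential OrbMol v2.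

The forecaster began at N3, reasoning that its lone pair ran into the carbonyl, that the ring was already somewhat flattened at that end, and that torsions around N3 were softer than in cyclohexane, which put the barrier a little under the cyclohexane value. The forecaster then turned to C6 and judged the starting chair strained, with the axial C1 pressing on the axial hydrogens of C5 and C7. It allowed that the phenyl rings could turn to ease that contact and perhaps gain some dispersion attraction to the ring hydrogens. As the ring twisted, the forecaster pictured C1 swinging outward, with part of the relief arriving before the transition region and taking the barrier down further. In the twist-boat, it reckoned the intrinsic penalty largely offset by that relief, which left the end near the start and a little above it, with some dispersion contact lost and some eclipsing remaining. It took the distant aryl carbamate as a spectator and committed to a moderate barrier and a small positive reaction energy.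

Now we turn to the calculation. The potential stands in for ωB97M-V with def2-TZVPD. We follow the path onward from the chair. The scale is gas-phase electronic energy, from the starting form, if nothing else is said. We find a saddle point 4.9 kcal/mol above the start in electronic energy. The path began from one initial conformer. For the barrier in electronic energy the forecast came to 7.5 kcal/mol, 2.6 kcal/mol too high. The saddle also carries a barrier of 4.9 kcal/mol in free energy at 298 K, low modes treated after Grimme. The end lies 1.6 kcal/mol below the start in electronic energy. For end minus start in electronic energy the guess came to 1.5 kcal/mol, 3.1 kcal/mol too high. In free energy at 298 K, end minus start is -0.3 kcal/mol. The board also holds a barrier of 6.5 kcal/mol in electronic energy for the way back. The total pucker of the ring is 0.52 Å in the chair, 0.55 Å at the saddle point and 0.71 Å in the boat-like form. The sum of the three bond angles at N3 reads 360° in the transition state, against about 360° in the chair and about 355° in the boat-like form. This is the first leg of a ring inversion; the way on to the other chair was not computed.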